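`CCC(=O)[C:4](/[CH:7]=[N:9]/C)=[CH:6]/[O:3][C:1](C)=O`

Groups at the reacting atoms, straight off the drawing: O3 carries an acetyl group through its carbonyl carbon C1, and N9 carries a methyl group, in `CCC(=O)[C:4](/[CH:7]=[N:9]/C)=[CH:6]/[O:3][C:1](C)=O>>CCC(=O)/[C:4](=[CH:7]/[N:9](C)[C:1](C)=O)[CH:6]=[O:3]`. The step drawn here, read from left to right, is a 1,5-shift of an acyl group from oxygen to nitrogen. The left-hand molecule is an open chain, and the acetyl end makes it an enol ester: O3 sits on C6, which bears one hydrogen and is double-bonded to C4. C4 also carries a propanoyl group, a ketone, and the imine carbon C7, which bears one hydrogen and is double-bonded to N9. The right-hand molecule is an isomer of the left-hand one, with an aldehyde and an amide in it. C6 is the aldehyde carbon, and O3 is its carbonyl oxygen. N9 is the amide nitrogen, bonded to C1, C7 and its methyl group. Across the step, N9-C1 forms and O3-C1 breaks, and C1 passes from O3 to N9. C7-C4 rises to a double bond, and C6-O3 rises to a double bond. N9-C7 drops to a single bond, and C4-C6 drops to a single bond. On the product side, C4 bears the propanoyl group and the aldehyde carbon, with C7 as its double-bond partner. Each reaction energy is taken between the reactant and the product, each at its lowest located minimum; only the level of the energy changes: the geometries are those of B3LYP-D3(BJ)/def2-SVP; the comparison is of electronic energies in the gas phase. From B3LYP-D3(BJ)/def2-SVP to B3LYP-D3(BJ)/def2-TZVP this step's reaction energy goes from -10.8 kcal/mol to -9.4 kcal/mol; the shift is +1.4 kcal/mol. Among the 156 steps counted for this class, the shift has its median at +1.5 kcal/mol; +0.6 kcal/mol to +2.4 kcal/mol holds eight of ten; this step, one of those counted, lies inside that span. With a further step of this class in hand, the estimate of the reaction energy at B3LYP-D3(BJ)/def2-TZVP is the value at B3LYP-D3(BJ)/def2-SVP plus 1.5 kcal/mol, usually to within 0.9 kcal/mol, that span's farthest reach from its median; the margin is on the shift between the two levels alone, not on how accurate either level is. This step by the rule: -10.8 kcal/mol plus 1.5 kcal/mol comes to -9.3 kcal/mol, where B3LYP-D3(BJ)/def2-TZVP gives -9.4 kcal/mol, a gap of 0.1 kcal/mol, inside the margin.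

How often such an estimate holds was counted on some computed cases of the class; for further cases it may hold less often.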